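Let us put both on the board and take our time over them: the first reaction is `[CH2:5]=[CH:3][CH:1]=[CH2:11].[CH4:8]>>[CH3:5]/[CH:3]=[CH:1]\[CH2:11][CH3:8]`, and the second reaction is `[O:10]=[CH2:12].NC[CH2:14][CH:13]=O>>NC[CH2:14][CH2:12][O:10][CH:13]=O`. One drawing holds carbon and hydrogen alone, the other also holds oxygen and nitrogen, and we read each in turn, starting with the first reaction.

Going in are butadiene, a chain of four carbons labelled C5, C3, C1 and C11 in that order, and methane, with its carbon C8, one of whose hydrogens we call H8. The chain has a double bond at each end and a single bond in the middle, between C3 and C1. Every bond of methane is a bond to hydrogen, and the hydrogens of the diene sit on its four carbons, where they stay throughout.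

Where does H8 go? It leaves C8: C8-H8 breaks. It arrives at C5, one end of the diene: C5-H8 forms. The carbon C8, now a methyl group, goes to the opposite end of the chain, and C11-C8 forms. With both ends of the chain taken up, the double bonds have to move: C5-C3 drops to a single bond, C11-C1 drops to a single bond, and C1-C3 rises to a double bond. We count six bonds changing in the same step, and we can trace them around a closed path: H8, C5, C3, C1, C11, C8 and back to H8. In the optimised saddle point these reacting atoms form a ring of six atoms. What stands at the end is a chain of five carbons with one double bond, between C3 and C1; C5 has become a methyl end, C11 a methylene, and C8 the other methyl end.

All barriers here stand at ωB97M-V/def2-TZVP on geometries from B3LYP-D3(BJ)/def2-SVP in the gas phase; each barrier is counted from the separated molecules. Zero-point and thermal terms come from a frequency calculation at B3LYP-D3(BJ)/def2-SVP, at 298.15 K. The barrier of the first reaction, kind by kind, in kcal/mol: 64.2 (electronic energy), 63.9 (with zero-point energy), 62.5 (enthalpy), 72.8 (free energy, harmonic, 1 atm), 71.0 (free energy, low modes after Grimme, 1 M).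

Now the second reaction. Going in are formaldehyde and an aldehyde of three carbons with an amino group at the other end of its chain. In formaldehyde the carbon C12 is doubly bonded to the oxygen O10. In the aldehyde C13 is the carbonyl carbon and C14 is the methylene next to it; beyond C14 come one unlabelled methylene and the amino group.

Let us follow the chain. C14-C13 breaks, which cuts the aldehyde carbon off the chain. C12-C14 forms, and the carbon of formaldehyde joins the chain in its place. C13-O10 forms, and the cut-off carbon lands on the oxygen of formaldehyde. C12-O10 drops to a single bond. In the optimised saddle point the reacting atoms C12, C14, C13 and O10 form a ring of four atoms. Every hydrogen stays on the atom that carries it at the start, and the amino group stays where it is. At the end the chain again has three carbons and runs out through C12 to O10, and O10 is bound to C13, which keeps its own oxygen and its own hydrogen: the product is a formate ester with an amino group at the far side of its chain.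

For the second reaction, in kcal/mol: 66.2 in electronic energy, 67.5 with zero-point energy, 66.6 as an enthalpy, 78.1 as a free energy (harmonic, 1 atm), 76.5 as a free energy (low modes after Grimme, 1 M). From 1 atm to 1 M both free-energy barriers fall by 1.9 kcal/mol at 298.15 K (RT ln 24.46): in each reaction two molecules become one saddle point. The low modes' treatment after Grimme moves the first reaction's barrier by about 0.0 and the second's by about +0.4 kcal/mol in the last step, apart from the standard state.

Back to the two drawings. In each of them two bonds form and one breaks, and each makes a new carbon-carbon bond. The bond that breaks is a carbon-hydrogen bond of methane in the first reaction and a carbon-carbon bond of the aldehyde in the second reaction. The first reaction moves the double bonds of a chain and ends in an alkene; the second reaction turns a carbon-oxygen double bond into a single bond and ends in an ester. Side by side on the board, in the first reaction a hydrogen is among the atoms whose bonds form or break, in the second reaction none is; both start from two molecules and end as one; the two are paired because their electronic barriers lie within 5.0 kcal/mol, their heavy atoms within three, they share no molecule and are not of one class. In electronic energy the second reaction's barrier is the higher by 2.0 kcal/mol, in free energy (low modes after Grimme, 1 M) by 5.5 kcal/mol: the gap has grown by 3.5 kcal/mol. Step by step, the first reaction's barrier less the second's changes by -1.6 with zero-point energy, by -0.5 on the way to enthalpy, by -1.2 on the way to free energy and by -0.2 kcal/mol in the last step; a plus raises the first reaction's barrier against the second's. Of the four steps zero-point energy moves the gap most; that step leads in 57 of every 100 pairs of this kind (a hydrogen at the changing bonds in one reaction alone; both from two molecules to one) chosen as this one is, computed alike, in which one step leads at all. Zero-point energy shifts the first reaction's barrier by -0.3 and the second reaction's by +1.3 kcal/mol; the lower of the two steps is the first reaction's.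

Methane carries the bond C8-H8, and in the drawing that bond breaks, with H8 ending up on the methylene end C5 of the diene. Before anything changes the first reaction has ten bonds to hydrogen as drawn, the second nine. The first reaction has ten modes above 2,500 cm-1 in the two separate molecules and nine at the saddle point; the second has nine and nine; in both the first count equals the number of bonds to hydrogen atoms; the first reaction has one such mode fewer at its saddle point and one bond to hydrogen that breaks, C8-H8; the second reaction has none fewer and none that breaks. Of the two zero-point steps the modes above 2,500 cm-1 give -4.6 in the first reaction and +0.9 kcal/mol in the second, the lower in the first reaction; all other modes together give +4.3 in the first and +0.4 kcal/mol in the second. What the modes above 2,500 cm-1 take in the first reaction, all other modes together about give back. The zero-point step is the lower where a hydrogen is among the atoms whose bonds form or break, as in 67 of 100 pairs of this kind; here every pair of the kind is counted, whichever step leads, and only the two zero-point steps are compared.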